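Look at the board with me. You have two lactones in front of you, `O=[C:9]1[CH2:3][C:5](c2cccc(Cl)c2)=[C:6](Cl)[CH2:2][O:1]1` and `O=C[C:5]1=[C:6](Cl)[CH2:2][O:1][C:9](=O)[CH2:3]1`. Six atoms make the ring: O1, C9, C3, C5, C6 and C2. C6 carries a chlorine and C9 carries the carbonyl oxygen. C5 carries the one group that differs: 3-chlorophenyl in one member, formyl in the other.

What must happen? The bonds C3-C9 and C2-O1 break, and O1-C9 rises to a double bond as carbon dioxide leaves. C3-C5 and C6-C2 rise to double bonds, while C5-C6 drops to a single bond. You are left with a diene. Where does that put the change? On a reacting atom: C5 belongs to both C3-C5 and C5-C6.

What would you say from the structures alone? The forecaster reasoned that charge would flow from the diene fragment toward the departing carbon dioxide. It argued that the formyl group would drain density from that fragment and oppose the flow. It also expected the formyl group to give up part of its conjugation with the alkene on the way to the transition state. It thought the 3-chlorophenyl group would start twisted out of conjugation and would have less to give up. The forecaster concluded that the 3-chlorophenyl member would have the lower barrier, and it guessed a size for the gap.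

Barriers are counted from the reactant at its lowest located minimum; unless something else is named they are given in electronic energy, in the gas phase, at ωB97M-V/def2-TZVP//B3LYP-D3(BJ)/def2-SVP. The blind forecast that the 3-chlorophenyl member would have the lower barrier holds: the barrier in electronic energy above the reactant at its lowest located minimum at ωB97M-V/def2-TZVP//B3LYP-D3(BJ)/def2-SVP in the gas phase for the formyl member, 53.1 kcal/mol, is higher than that for the 3-chlorophenyl member, 45.5 kcal/mol. On the size of the gap, the blind forecast of 2.0 kcal/mol for the gap by which the 3-chlorophenyl member would lie below the other, both barriers taken in electronic energy above the reactant at its lowest located minimum at ωB97M-V/def2-TZVP//B3LYP-D3(BJ)/def2-SVP in the gas phase, came out 5.6 kcal/mol too small. The barrier in electronic energy above the reactant at its lowest located minimum at ωB97M-V/def2-TZVP//B3LYP-D3(BJ)/def2-SVP in the gas phase of the formyl member lies 7.6 kcal/mol above that of the 3-chlorophenyl member.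

Now open up each transition state. The charges are IAO charges and the bond orders are of Wiberg's kind, in the IAO basis, at B3LYP-D3(BJ)/def2-SVP. Which bond do you ask about now? Take C3-C9: its carbon C3 is joined directly to C5. The share of its change in bond order that C3-C9 has made at the transition state of the formyl member, 40%, is larger than that at the transition state of the 3-chlorophenyl member, 32%. Next comes the other end of the ring, with C2-O1 and the carbons around it: the two members are about the same in the share of its change in bond order that C2-O1 has made, the charge on C3, the charge on C2 and the charge on C9, all at the transition state. How do the two breaking bonds stand within each member? C2-O1 is further along than C3-C9 at the transition state of the 3-chlorophenyl member. Likewise, at the transition state of the formyl member, C2-O1 is further along than C3-C9. And the oxygen that leaves with C9? The charge on O1 at the transition state of the formyl member, -0.40 e, is more positive than that at the transition state of the 3-chlorophenyl member, -0.43 e.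

Where on the path does each saddle point stand? The transition state is central in both members. And where does the step end? The reaction energy in electronic energy between the separate, relaxed molecules of the two sides at ωB97M-V/def2-TZVP//B3LYP-D3(BJ)/def2-SVP in the gas phase for the 3-chlorophenyl member, 1.2 kcal/mol, and that for the formyl member, 1.7 kcal/mol, are about the same. For you to weigh last, the barrier in electronic energy above the reactant at its lowest located minimum at B3LYP-D3(BJ)/def2-SVP in the gas phase for the formyl member, 47.2 kcal/mol, is higher than that for the 3-chlorophenyl member, 39.4 kcal/mol.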